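In `COC(=O)[C:6](S(C)(=O)=O)=[N+:7]=[N-:1].FC[C:2]#[CH:4]>>COC(=O)[C@@:6]1(S(C)(=O)=O)[N:7]=[N:1][CH:4]=[C:2]1CF` two bonds have to be made, C6-C2 and N1-C4, and no bond has to be broken; C6-N7 drops to a single bond, and the triple bond C2-C4 becomes a double bond. The molecule that brings C6 is a methyl ester. C6 is the carbon next to the ester carbonyl, it bears a methylsulfonyl group as well, and it carries no hydrogen. Beyond C6 stands a chain of two nitrogen atoms, with a positive formal charge on the inner atom N7 and a negative formal charge on the terminal atom N1. The other molecule is a chain of three carbon atoms with a single fluorine atom at one end. C4 is the terminal carbon of the triple bond and bears a hydrogen, and C2, at the other end of that bond, bears the fluoromethyl group. The product holds a new ring of five atoms. In that product C6 has four single bonds and is drawn as a stereocentre, C2 bears C6 beside its fluoromethyl group, C4 bears N1 beside its hydrogen, and N7 and N1 carry no formal charge. For this reaction's class there is a card (the numbers of one class's reactions, counted together), made from 44 reactions that we computed ourselves; as drawn, each is a 1,3-dipolar cycloaddition of a diazo compound to an alkyne; all of them pair a diazo compound with a terminal alkyne; of each the card counts the path that bonds the substituted carbon of the alkyne to the carbon end of the dipole. A barrier counts from the separated molecules; all energies are electronic, at ωB97M-V/def2-TZVP//B3LYP-D3(BJ)/def2-SVP in the gas phase. The card's barriers: median 15.3 kcal/mol; eight in ten from 12.3 kcal/mol to 18.8 kcal/mol. For a member left out, the estimate by the others' median lies 2.6 kcal/mol from its calculated barrier on the mean; it comes within two kcal/mol for 55% of the members. Made without this reaction, the estimate is 15.0 kcal/mol. This reaction's own calculation finds a barrier of 19.1 kcal/mol. Among the card's barriers this one lies over the upper end of the span that holds eight of ten. By 4.1 kcal/mol the estimate is too low: a miss larger than the card's mean error, 2.6 kcal/mol. At the saddle point, C6-C2: between 2.24 Å and 2.34 Å in eight of ten of the card's reactions, 2.27 Å by the card's estimate, 2.29 Å in the calculation; N1-C4: between 2.12 Å and 2.33 Å in eight of ten of the card's reactions, 2.30 Å by the card's estimate, 2.13 Å in the calculation.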